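`C/[N:4]=[N+:6](\C)[N-:2]C.CS[C:8]#[C:9]C`

Let us keep our eyes on one position, C8, and on the group it carries: methylthio, trifluoromethyl, bromo or difluoromethyl. We write the methylthio case on the board in full: `C/[N:4]=[N+:6](\C)[N-:2]C.CS[C:8]#[C:9]C>>CS[C:8]1=[C:9](C)[N:4](C)[N:6](C)[N:2]1C`. One reactant, `C/[N:4]=[N+:6](\C)[N-:2]C`, is a chain of three nitrogens, N4, N6 and N2, each carrying a methyl group, with a formal positive charge on N6 and a formal negative charge on N2. This chain is common to all four members. The other reactant in our first case is `C[C:9]#[C:8]SC`, and beside it we put `C[C:9]#[C:8]C(F)(F)F`, `C[C:9]#[C:8]Br` and `C[C:9]#[C:8]C(F)F`. C9 carries a methyl group in each of them.

What do the members share? Two bonds form in every member: N4-C9 and N2-C8. The N4-N6 double bond drops to a single bond, and the triple bond between C8 and C9 is drawn as a double bond in the product. The product has a five-membered ring made of N2, N6, N4, C9 and C8. At the transition state, the reacting atoms form a ring of five atoms in all four members.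

Now for what differs. The varied group is bonded directly to C8, a reacting atom, the one that takes up the new bond to N2. We can sort the groups by the atom attached to C8: carbon in the trifluoromethyl and difluoromethyl members, sulfur in the methylthio member, bromine in the bromo member. The two carbon-bound groups both bear fluorine, and they differ by one fluorine against one hydrogen.

That leaves us with open questions. How high is the climb for each group? Do the two fluorine-bearing groups stand side by side? And which other quantity changes along with the climb?

Energies are given in electronic energy at ωB97M-V/def2-TZVP//B3LYP-D3(BJ)/def2-SVP in the gas phase, unless something else is named, and a barrier is counted from the complex of the two partners. We line up the four groups on the board, in rising order of the barrier in electronic energy above the complex of the two partners at ωB97M-V/def2-TZVP//B3LYP-D3(BJ)/def2-SVP in the gas phase: the trifluoromethyl member, 17.1 kcal/mol; the difluoromethyl member, 18.4 kcal/mol; the bromo member, 19.5 kcal/mol, and the methylthio member, 19.8 kcal/mol, about the same. Across the series we have a range of 2.7 kcal/mol between the lowest and the highest value of the barrier in electronic energy above the complex of the two partners at ωB97M-V/def2-TZVP//B3LYP-D3(BJ)/def2-SVP in the gas phase in the series.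

Our next column is the reaction energy, in rising order of the reaction energy in electronic energy between the minima at the two ends of the path at ωB97M-V/def2-TZVP//B3LYP-D3(BJ)/def2-SVP in the gas phase: the bromo member, -51.0 kcal/mol; the trifluoromethyl member, -49.5 kcal/mol; the difluoromethyl member, -47.9 kcal/mol, and the methylthio member, -47.5 kcal/mol, about the same. Does the reaction energy go along with the barrier here?

Among the four members, in two of the four pairs that differ in both, the lower barrier in electronic energy above the complex of the two partners at ωB97M-V/def2-TZVP//B3LYP-D3(BJ)/def2-SVP in the gas phase goes with the lower reaction energy between the minima at the two ends of the path, in the other two with the higher: the two do not go one way together; in one further pair the barrier differs though the reaction energy does not.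

We turn now to the geometry of the transition state. For the two carbon-bound groups, the optimised structures have N4-C9 at 2.17 Å at the transition state of the trifluoromethyl member and N4-C9 at 2.15 Å at the transition state of the difluoromethyl member. For the sulfur and bromine cases, they have N4-C9 at 2.12 Å at the transition state of the methylthio member and N4-C9 at 2.25 Å at the transition state of the bromo member. And the N4-C9 distance at the transition state, does it go along with the barrier?

Among the four members, in two of the three pairs that differ in both, the lower barrier in electronic energy above the complex of the two partners at ωB97M-V/def2-TZVP//B3LYP-D3(BJ)/def2-SVP in the gas phase goes with the shorter N4-C9 distance at the transition state, in the other one with the longer: the two do not go one way together; in two further pairs the barrier differs though that distance does not.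

We come to the bond orders. Bond orders are Wiberg bond orders in the IAO basis, at B3LYP-D3(BJ)/def2-SVP. Where on the path does the top of the climb lie? The transition state is early in all four members. How far have the new bonds come, group by group? Among the fluorine-bearing groups, on average the two forming bonds stand at 28% of their change in bond order at the transition state of the trifluoromethyl member, and on average the two forming bonds stand at 30% of their change in bond order at the transition state of the difluoromethyl member. For the remaining two, on average the two forming bonds stand at 30% of their change in bond order at the transition state of the methylthio member, and on average the two forming bonds stand at 27% of their change in bond order at the transition state of the bromo member.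

Which of the two new bonds has come further within one member? We take the methylthio case: N4-C9 has covered 31% of the way to its product bond order at the transition state of the methylthio member, and N2-C8 has covered 28% of the way to its product bond order. At the transition state of the methylthio member, N4-C9 and N2-C8 are about equally far along. Then we take the bromo case: N4-C9 has covered 26% of the way to its product bond order at the transition state of the bromo member, and N2-C8 has covered 28% of the way to its product bond order. At the transition state of the bromo member, N2-C8 and N4-C9 are about equally far along.

How evenly do the bonds change across the series? For the two fluorine-bearing groups, the calculation has a synchronicity of 0.99 at the transition state of the trifluoromethyl member and a synchronicity of 0.98 at the transition state of the difluoromethyl member. On the board beneath them we write a synchronicity of 0.95 at the transition state of the methylthio member and a synchronicity of 0.96 at the transition state of the bromo member.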